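In the drawing `C=[C:1](C)[N:9](C)C.N[CH2:8]N>>C=[C:1](C)[CH:8](N)N.C[NH:9]C`, C1 carries a methyl group, a methylene end through a double bond, and N9, and N9 in turn carries two methyl groups; C8 carries two amino groups and two hydrogens, one of them H8. The class of this step gathers steps that start from two molecules, drawn from a public data set and recomputed alike, in each of which, as here, a carbon-carbon bond forms, a hydrogen-nitrogen bond forms, a carbon-hydrogen bond breaks and a carbon-nitrogen bond breaks. For the class it counts which bonds change and which of them share an atom, nothing else in the molecules; no member has more than 10 non-hydrogen atoms. The molecule holding C1 is an enamine with a dimethylamino group on its inner alkene carbon, and the partner is methanediamine, one carbon between two amino groups. As drawn, C1 bears no hydrogen, N9 bears none either, and each of the two amino groups on C8 has its two hydrogens. The C8-H8 bond breaks and the H8-N9 bond forms, which hands H8 from carbon to nitrogen. The N9-C1 bond breaks and the C8-C1 bond forms, which swaps the nitrogen on C1 for a carbon. All four changes belong to the same step, and at the saddle point C1, N9, H8 and C8 make a ring of four atoms. New in the products are the C8-C1 bond, which leaves C8 with its two amino groups and a single hydrogen, and the H8-N9 bond, which makes the other product dimethylamine. Barriers from the separated molecules, in electronic energy, in the gas phase, on geometries optimised at B3LYP-D3(BJ)/def2-SVP. 73.7 kcal/mol at B3LYP-D3(BJ)/def2-SVP, 77.7 kcal/mol at ωB97M-V/def2-TZVP: this step's barrier moves by +4.0 kcal/mol between the two. Eight of ten of the 130 steps of its class computed alike show a move between +3.1 kcal/mol and +6.4 kcal/mol, with a median of +4.6 kcal/mol: this step lies inside that span. For a next step of this class computed alike, add the class's median to its barrier at B3LYP-D3(BJ)/def2-SVP and allow 1.8 kcal/mol either way for the barrier at ωB97M-V/def2-TZVP: eight of ten or more of the counted steps lay inside. This step's own barriers, 73.7 kcal/mol at B3LYP-D3(BJ)/def2-SVP and 77.7 kcal/mol at ωB97M-V/def2-TZVP, differ by 4.0 kcal/mol; with the median added the sum reads 78.3 kcal/mol and misses by 0.6 kcal/mol: within the allowance. This step belongs to the 130 steps counted.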